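Both reactants carry the same reacting frame. In `N[CH2:3][C:8](N)(C[CH:4]=[O:6])[OH:2]` and in `C[C:8](C[CH:4]=[O:6])([OH:2])[CH2:3]N` the carbinol carbon C8 bears the hydroxyl group made of O2 and H2, the aminomethyl carbon C3, and a methylene group that links it to the aldehyde carbon C4 with its oxygen O6. Between reactant and product C4-C3 forms and O6-H2 forms, while C3-C8 breaks and O2-H2 breaks. C8-O2 rises to a double bond and C4-O6 drops to a single bond. The reacting atoms form a ring of six atoms at the transition state. The one difference is the fourth group on C8: an amino group in one member, a methyl group in the other. It sits directly on an atom that gives up a bond to carbon. The products are `NCC(O)CC(N)=O` and `CC(=O)CC(O)CN`.

The forecaster reasoned that the substituent should count at C8, the carbon that would turn from tetrahedral to trigonal. It thought the methyl group would be a spectator there. The forecaster argued that the lone pair of the amino group could feed into the developing carbonyl group as the bond to C3 stretches. It reasoned further that two heteroatoms on one carbon should weaken that carbon-carbon bond in the reactant. The forecaster also expected the gain of the amino member in its product to be shared in part by its transition state. The amino member was expected to have the lower barrier, by a small gap.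

On the convention for energies: unless something else is named, an energy here is an electronic energy at B3LYP-D3/TZVP in the gas phase, and a barrier is counted from the reactant as the data set optimised it on its own. The energies are the RGD1 data set's own, at B3LYP-D3/TZVP; the set assigned each saddle point to its reaction with a trained classifier and reports no path followed from any of them at a DFT level; bond orders and charges are ours, at B3LYP-D3(BJ)/def2-SVP on the data set's geometries. On which member comes out below: the blind forecast that the amino member would have the lower barrier holds: the barrier in electronic energy at B3LYP-D3/TZVP in the gas phase (above the reactant as the data set optimised it on its own) for the amino member, 50.5 kcal/mol, is lower than that for the methyl member, 63.0 kcal/mol. The size of the difference is a separate matter: the blind forecast of 4.0 kcal/mol for the gap by which the amino member would lie below the other, both barriers taken in electronic energy at B3LYP-D3/TZVP in the gas phase (above the reactant as the data set optimised it on its own), came out 8.5 kcal/mol too small. Computed directly, the barrier in electronic energy at B3LYP-D3/TZVP in the gas phase (above the reactant as the data set optimised it on its own) of the amino member lies 12.5 kcal/mol below that of the methyl member.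

The transition states are now set side by side, and the bond orders are of Wiberg's kind, in the IAO basis, at B3LYP-D3(BJ)/def2-SVP on the data set's geometries. The group stands on C8. The bond to ask about next is C3-C8: the share of its change in bond order that C3-C8 has made at the transition state of the methyl member, 70%, and that at the transition state of the amino member, 69%, are about the same. The carbon that leaves C8 binds to C4, and the share of its change in bond order that C4-C3 has made at the transition state of the methyl member, 42%, is larger than that at the transition state of the amino member, 33%. In length, C4-C3 at the transition state of the amino member, 2.27 Å, is longer than that bond at the transition state of the methyl member, 2.14 Å. Within each member the two carbon-carbon bonds compare as follows: at the transition state of the amino member, C4-C3 is less advanced than C3-C8, and at the transition state of the methyl member, C4-C3 is less advanced than C3-C8.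

The hydrogen H2 sits between the two oxygens. For the bond it gives up, the share of its change in bond order that O2-H2 has made at the transition state of the methyl member, 27%, is larger than that at the transition state of the amino member, 16%, and O2-H2 at the transition state of the methyl member, 1.06 Å, is longer than that bond at the transition state of the amino member, 1.01 Å. For the bond it makes, the share of its change in bond order that O6-H2 has made at the transition state of the methyl member, 26%, is larger than that at the transition state of the amino member, 14%. Within the amino member, at the transition state of the amino member, O2-H2 and O6-H2 are about equally far along; likewise O2-H2 and O6-H2 are about equally far along at the transition state of the methyl member. As to position, the transition state of the amino member is early, whereas the transition state of the methyl member is central. For the two product sides, the reaction energy in electronic energy at B3LYP-D3/TZVP in the gas phase (between the molecules of the two sides, each as the data set optimised it on its own) for the amino member, -20.6 kcal/mol, is lower than that for the methyl member, -5.4 kcal/mol.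

And the O6-H2 distance at the two transition states? In this pair the lower barrier in electronic energy at B3LYP-D3/TZVP in the gas phase goes with the longer O6-H2 distance at the transition state.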